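The reacting atoms in `[CH:2]#[N+:4][CH2-:3].C=CC(=O)[CH:6]=[CH2:8]>>C=CC(=O)[C@@H:6]1[CH2:3][N:4]=[CH:2][CH2:8]1` carry plain hydrogens on one molecule and hydrogens plus a carbonyl group on the other. The step drawn here, read from left to right, is a 1,3-dipolar cycloaddition of a nitrile ylide to an alkene.

Take the ylide first, `[CH:2]#[N+:4][CH2-:3]`, because it is as bare as this kind of molecule gets. It is a chain of three heavy atoms, C2, N4 and C3, with hydrogens as the only substituents. C2 carries one hydrogen and is drawn with a triple bond to N4, and N4 bears the formal plus charge. C3 is a methylene end with the formal minus charge, joined to N4 by a single bond.

The alkene, `C=CC(=O)[CH:6]=[CH2:8]`, is a ketone with a vinyl group on each side of its carbonyl carbon. One of those vinyl groups reacts, the one labelled C6 and C8. C6 is the inner carbon: it has one hydrogen and is bonded to the carbonyl carbon, so the carbonyl group sits directly on a reacting atom. C8 is the methylene end, with two hydrogens. The other vinyl group has no labelled atoms and stands unchanged in the product.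

Now join the pieces up. C2-C8 forms between the hydrogen-bearing end of the ylide and the methylene end of the alkene. C3-C6 forms between the methylene end of the ylide and the carbon that holds the carbonyl group. C8-C6 drops to a single bond.

The result is `C=CC(=O)[C@@H:6]1[CH2:3][N:4]=[CH:2][CH2:8]1`. Count round the new ring through C6, C3, N4, C2 and C8 and you get five atoms, four carbons and one nitrogen. The carbon-nitrogen triple bond of the ylide stands as a double bond in the product, and the formal charges are gone. C2 still has its one hydrogen, and C3 and C8 are now ring methylene groups. C6 holds four different groups, namely hydrogen, C3, C8 and the carbonyl carbon, and the product is drawn with one configuration there. The carbonyl group and the remaining vinyl group hang off the ring at C6 as a side chain. In the transition state of this step, the carbonyl group is s-cis to the reacting C8-C6 double bond.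

Energies are electronic, at B3LYP-D3(BJ)/def2-SVP in the gas phase, counted from the complex of the two partners; how far a bond has come means the share made of its change in Wiberg bond order between the path's two ends. This step's barrier is 1.6 kcal/mol and its reaction energy -64.1 kcal/mol. At the saddle point C2-C8 measures 2.32 Å (bond order 0.27) and C3-C6 measures 2.82 Å (bond order 0.12). At the saddle point the two forming bonds have come 16% of their way on the mean; its class, 166 steps computed alike, has a median of 23%, with eight of ten from 17% to 27%: this step lies at the lower edge of that span, within a point of its end. Halved at the median of their reaction energies, -61.9 kcal/mol, these steps show a median of 22% at the saddle points of the more downhill half and of 24% in the other half: in this class the bonds have come less far at the saddle points of the more downhill steps; this step is of the more downhill half. Three classes computed alike, in the order of their median reaction energies, each with that median and with the median of how far the bonds have come at its saddle points: this step's own class, 166 steps: -61.9 kcal/mol, 23%; 54 steps of the kind a ring closure of an alpha-diazoimine to a 1,2,3-triazole: -22.4 kcal/mol, 20%; 34 steps of the kind a Nazarov cyclisation: -2.8 kcal/mol, 45%. Eight of ten or more of the steps of this step's class keep within 6 points of its median; allow for as much on a next step of the class; less far the more downhill that next step is. For steps of this kind the more reliable ωB97M-V/def2-TZVP puts the reaction energy about 8 kcal/mol lower than B3LYP-D3(BJ)/def2-SVP does, which would make it about -72 kcal/mol for this step. At ωB97M-V/def2-TZVP the median reaction energy for this step's class would be about -70 kcal/mol in place of -61.9 kcal/mol.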